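Look at this step the way the forecaster did, with nothing but the structures in front of you: `CO/[CH:3]=[CH:6]/C#N.FC(F)(F)[C:5](=[O:7])[O:9][OH:4]>>CO[C@H:3]1[C@H:6](C#N)[O:4]1.FC(F)(F)[C:5]([OH:7])=[O:9]`. The forecaster thought that O4 would pass to both alkene carbons in one motion, and that O4-O9 would cleave as H4 moved across to O7. As drawn, from left to right, this step is an epoxidation of an alkene by a peracid (the Prilezhaev reaction). Partner A is `CO/[CH:3]=[CH:6]/C#N`, which bears C3 and C6, and partner B is `[O:7]=[C:5]([O:9][OH:4])C(F)(F)F`, which bears H4, O4, C5, O7 and O9.

Now read the drawing with me. In partner A, C3 carries the methoxy group and C6 carries the cyano group, and a double bond joins them. In partner B, a trifluoromethyl group stands on C5, O7 is the carbonyl oxygen, and O9 links C5 to O4, which carries H4. What has to happen? Three bonds form, C3-O4, C6-O4 and H4-O7, and two break, O4-H4 and O4-O9. The ring of the epoxide has three atoms: C3, C6 and O4. In the same step C3-C6 drops to a single bond, C5-O7 drops to a single bond and O9-C5 rises to a double bond.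

Where would the oxygen bond more strongly? The forecaster reasoned that C3 with its methoxy group would best carry the positive charge developing as the electrophilic oxygen came in, so O4 should bond toward C6 sooner and C3-O4 should stay the long contact. How hard should the step be? The trifluoromethyl group was thought to make partner B a strong electrophile with a very good leaving carboxylate, and the cyano group should partly offset the help from the methoxy group. The forecaster judged the barrier from that balance. And the proton? The forecaster assumed that H4 would stay mostly on O4 with H4-O7 still open. Where on the path should the transition state sit? The forecaster reasoned that a strongly exothermic step with long forming carbon-oxygen bonds should have an early transition state.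

Now leave the forecast and open the calculation. Where does O4 stand at the saddle point? The optimised structure has C3-O4 at 2.33 Å at the transition state. The forecast of 2.30 Å for C3-O4 came out 0.03 Å too short, which counts as a hit. At the other alkene carbon the same structure shows C6-O4 at 1.95 Å. What about the proton between its two oxygens? H4 stands with O4-H4 at 1.01 Å and H4-O7 at 1.68 Å. The forecast of 1.45 Å for H4-O7 came out 0.23 Å too short. For O4-O9 you read O4-O9 at 1.43 Å at the reactant end of the path and O4-O9 at 1.88 Å at the transition state.

Which orbital pair stands closer? In the calculation, the HOMO of partner A at -7.0 eV at B3LYP-D3(BJ)/def2-SVP faces the LUMO of partner B at -1.7 eV at B3LYP-D3(BJ)/def2-SVP. The gap from the HOMO of partner A to the LUMO of partner B at B3LYP-D3(BJ)/def2-SVP, 5.3 eV, is smaller than the gap from the HOMO of partner B to the LUMO of partner A at B3LYP-D3(BJ)/def2-SVP, 7.7 eV. How much charge crosses between the molecules? A word on terms: bond orders are Wiberg bond orders in the IAO basis and charges are IAO charges, at B3LYP-D3(BJ)/def2-SVP. Partner A has given up 0.40 e of charge at the transition state, and partner B has taken up 0.40 e of charge at the transition state.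

Now the energies, and you need their terms too: the level is ωB97M-V/def2-TZVP//B3LYP-D3(BJ)/def2-SVP in the gas phase and the energies are given in electronic energy, unless something else is named; a barrier is counted from the separated molecules. How far apart do the two sides lie? The calculation places them at a reaction energy of -47.0 kcal/mol in electronic energy between the separate, relaxed molecules of the two sides at ωB97M-V/def2-TZVP//B3LYP-D3(BJ)/def2-SVP in the gas phase. How high is the climb to the saddle point? Keeping the structures of the saddle point and of the minima on both sides as B3LYP-D3(BJ)/def2-SVP gave them, the barrier in electronic energy above the separated molecules in the gas phase is 9.9 kcal/mol at B3LYP-D3(BJ)/def2-SVP, 13.1 kcal/mol at B3LYP/6-31G(d), 26.0 kcal/mol at M06-2X/def2-TZVP, 18.1 kcal/mol at ωB97X-D/6-311+G(d,p) and 22.2 kcal/mol at ωB97M-V/def2-TZVP. The blind forecast of 12.0 kcal/mol for the barrier in electronic energy above the separated molecules at ωB97M-V/def2-TZVP//B3LYP-D3(BJ)/def2-SVP in the gas phase came out 10.2 kcal/mol too low.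

How far have the bonds come at that saddle point? C6-O4 has made 43% of its change in bond order at the transition state, while C3-O4 has made 17% of its change in bond order. The bond order of C6-O4 at the transition state, 0.38, is larger than that of C3-O4, 0.15. On the peroxide side, O4-O9 has made 53% of its change in bond order at the transition state. For the proton, H4-O7 has made 10% of its change in bond order and O4-H4 has made 9% of its change in bond order. On average the several forming and breaking bonds stand at 26% of their change in bond order, and the step has a synchronicity of 0.59 at the transition state. The blind forecast that the transition state would be early holds: the transition state is early.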